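`CCOC(=O)[C:4]1=[CH:1][CH:9]=[CH:5][CH2:2][S:6]1`

Look at the ring as drawn, and you will see six atoms: S6, C4, C1, C9, C5 and C2. The ester group sits on C4, and C4 is bonded to S6 and double-bonded to C1. C2 is the one saturated ring carbon, a methylene joined to S6 and C5. Here is the step: `CCOC(=O)[C:4]1=[CH:1][CH:9]=[CH:5][CH2:2][S:6]1>>CCOC(=O)[C:4](/[CH:1]=[CH:9]\[CH:5]=[CH2:2])=[S:6]`.

As drawn, from left to right, this step is a six-electron ring opening of a 2H-thiopyran, in which the bond from sulfur to the saturated ring carbon breaks, to an open-chain thiocarbonyl compound with a cis middle double bond.

Now follow the drawing with your finger. S6-C2 breaks, S6-C4 rises to a double bond, and C2-C5 and C9-C1 each rise to a double bond. C5-C9 and C1-C4 each drop to a single bond.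

What should all this cost? The forecaster reasoned that the breaking bond would be under no tension. It argued that any driving force would have to come from conjugation gained. The forecaster judged a carbon-sulfur double bond to be a fragile prize for a lost single bond to sulfur. The ester group and the diene running out to C2 should recover part of the cost, but the open form should still lie above the ring. The forecaster expected the transition state to stretch a whole single bond before much came back from the new double bonds, and it expected the long, polarizable bond to sulfur to ease that stretching somewhat.

Let us put energies on the question: here the level is ωB97M-V/def2-TZVP//B3LYP-D3(BJ)/def2-SVP in the gas phase, energies are told in electronic energy and a barrier is measured from the reactant at its lowest located minimum, save where something else is named. How high is the climb, then? The calculation gives a 35.7 kcal/mol barrier in electronic energy above the reactant at its lowest located minimum at ωB97M-V/def2-TZVP//B3LYP-D3(BJ)/def2-SVP in the gas phase. The blind forecast of 29.0 kcal/mol for the barrier in electronic energy above the reactant at its lowest located minimum at ωB97M-V/def2-TZVP//B3LYP-D3(BJ)/def2-SVP in the gas phase lies 6.7 kcal/mol under the calculated value.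

Now ask where your count starts. The minimum at the reactant end of the path is a starting point of its own, and from it you get a 35.7 kcal/mol barrier in electronic energy above the minimum at the reactant end of the path at ωB97M-V/def2-TZVP//B3LYP-D3(BJ)/def2-SVP in the gas phase.

Next, keep the geometries and change the level. The barrier in electronic energy above the reactant at its lowest located minimum in the gas phase, always with the saddle point and the minima on both sides as optimised at B3LYP-D3(BJ)/def2-SVP, comes to 28.5 kcal/mol at B3LYP-D3(BJ)/def2-SVP, 28.6 kcal/mol at B3LYP/6-31G(d), 33.6 kcal/mol at M06-2X/6-311+G(d,p) and 35.7 kcal/mol at ωB97M-V/def2-TZVP. How far does each new level move the value of the geometry's own level? Take one of them here: with B3LYP-D3(BJ)/def2-SVP as the reference, B3LYP/6-31G(d)//B3LYP-D3(BJ)/def2-SVP moves the barrier, counted from the reactant at its lowest located minimum, by no more than 0.1 kcal/mol, in electronic energy in the gas phase: the two values count as about the same. And the other? With B3LYP-D3(BJ)/def2-SVP as the reference, M06-2X/6-311+G(d,p)//B3LYP-D3(BJ)/def2-SVP gives a barrier, counted from the reactant at its lowest located minimum, that is 5.1 kcal/mol higher, in electronic energy in the gas phase.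

Where does the step lead? The path ends with a 24.8 kcal/mol reaction energy in electronic energy between the minima at the two ends of the path at B3LYP-D3(BJ)/def2-SVP in the gas phase. The step also shows a 30.5 kcal/mol reaction energy in electronic energy between the minima at the two ends of the path at ωB97M-V/def2-TZVP//B3LYP-D3(BJ)/def2-SVP in the gas phase. You can also quote a 25.2 kcal/mol reaction energy in electronic energy between the reactant and the product, each at its lowest located minimum at ωB97M-V/def2-TZVP//B3LYP-D3(BJ)/def2-SVP in the gas phase. The blind forecast of 8.0 kcal/mol for the reaction energy in electronic energy between the reactant and the product, each at its lowest located minimum at ωB97M-V/def2-TZVP//B3LYP-D3(BJ)/def2-SVP in the gas phase lies 17.2 kcal/mol under the calculated value.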